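On seeing `c1ccc([C:1]#[N+:5][CH2-:3])cc1.Fc1cccc([C:4]#[CH:6])c1>>Fc1cccc([C:4]2=[CH:6][CH2:3][N:5]=[C:1]2c2ccccc2)c1` the forecaster thought of a very reactive dipole meeting a plain alkyne. As drawn, from left to right, this step is a 1,3-dipolar cycloaddition of a nitrile ylide to an alkyne. Partner A is `[CH2-:3][N+:5]#[C:1]c1ccccc1`, which bears C1, C3 and N5, and partner B is `[CH:6]#[C:4]c1cccc(F)c1`, which bears C4 and C6. Read off the drawing, C3 is the methylene end of partner A with a formal negative charge, N5 carries the formal positive charge and is bonded to both C1 and C3, and C1 bears a phenyl ring. In partner B, C4 bears the fluorophenyl ring and C6 bears a single hydrogen, with a triple bond between them. Two bonds form, C1-C4 and C3-C6. The product is drawn with a five-membered ring. In it, C4 and C6 share a double bond, as do C1 and N5, and C3 is a methylene group between N5 and C6.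

The forecaster reasoned that a dipole of this reactive kind should have a low barrier even toward an alkyne. It thought the fluorophenyl ring would do little to change that. The forecaster reasoned that the climb from the complex would be low in electronic terms, and that tightening two partners into one ring would add a further free-energy cost. On the geometry, the forecaster reasoned that C3 would be the nucleophilic end, probably mistakenly, since in a nitrile ylide of this kind that end is usually the nitrile carbon, C1. It expected C3 to attack the terminal carbon C6, which it judged the more open and slightly more electrophilic end of the alkyne. The forecaster expected C3-C6 to be the shorter of the two forming bonds at the transition state. It expected C1-C4 to trail, because that bond joins two aryl-bearing carbons that should be a poorer match. Because the whole closure should release a great deal of energy, the forecaster concluded that the transition state would be early. It pictured both partners still close to their starting shapes, with slight bending at the reacting carbons.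

Turning to the calculation, what follows is free energy (harmonic, 1 atm) at ωB97M-V/def2-TZVP on geometries from B3LYP-D3(BJ)/def2-SVP in the gas phase wherever nothing else is named, with each barrier counted from the complex of the two partners. The saddle point has a single imaginary frequency of 357i cm-1, and the path runs in one stage. Take the frontier orbitals of the two molecules. The gap from the HOMO of partner A to the LUMO of partner B at B3LYP-D3(BJ)/def2-SVP, 4.1 eV, is smaller than the gap from the HOMO of partner B to the LUMO of partner A at B3LYP-D3(BJ)/def2-SVP, 5.2 eV. The price of reshaping each molecule comes next. The electronic distortion energy of partner A at B3LYP-D3(BJ)/def2-SVP in the gas phase, 13.7 kcal/mol, is larger than that of partner B, 5.1 kcal/mol. Set against that is an electronic interaction energy of -16.3 kcal/mol between the two distorted partners at the transition state at B3LYP-D3(BJ)/def2-SVP in the gas phase.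

A first figure for the climb is a barrier of 2.6 kcal/mol in electronic energy above the separated molecules at B3LYP-D3(BJ)/def2-SVP in the gas phase. The climb from the complex comes to a barrier of 16.3 kcal/mol in free energy (harmonic, 1 atm) above the complex of the two partners at ωB97M-V/def2-TZVP//B3LYP-D3(BJ)/def2-SVP in the gas phase. The blind forecast of 17.0 kcal/mol for the barrier in free energy (harmonic, 1 atm) above the complex of the two partners at ωB97M-V/def2-TZVP//B3LYP-D3(BJ)/def2-SVP in the gas phase lies 0.7 kcal/mol over the calculated value and counts as a hit. For the whole step the calculation has a -80.6 kcal/mol reaction energy in free energy (harmonic, 1 atm) between the minima at the two ends of the path at ωB97M-V/def2-TZVP//B3LYP-D3(BJ)/def2-SVP in the gas phase.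

Now the geometry of the two forming bonds. The optimised structure has a C3-C6 distance of 2.38 Å at the transition state, and the forecast of 2.20 Å for C3-C6 is 0.18 Å shorter than the calculated value. The other new bond shows a C1-C4 distance of 2.60 Å, and the forecast of 2.55 Å for C1-C4 is 0.05 Å shorter than the calculated value and counts as a hit. The finished ring has a C3-C6 distance of 1.50 Å at the product end of the path and a C1-C4 distance of 1.50 Å.

That leaves how far the bonds have come, and here the bond orders are of Wiberg's kind, in the IAO basis and the charges are IAO charges, at B3LYP-D3(BJ)/def2-SVP. The two new bonds carry a bond order of 0.25 for C3-C6 at the transition state and a bond order of 0.12 for C1-C4. The bonds already present in the partners show a bond order of 2.59 for C4-C6 and a bond order of 1.36 for C3-N5. C3-C6 has made 24% of its change in bond order, and C1-C4 has made 12% of its change in bond order. On average the two forming bonds stand at 18% of their change in bond order, with a synchronicity of 0.65 at the transition state. The blind forecast that the transition state would be early holds: this is an early transition state.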